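I start with the groups on the reacting atoms. `COc1ccc(/[CH:3]=[CH:6]/[O:8][CH2:1][CH:4]=[CH2:7])cc1>>COc1ccc([C@@H:3]([CH2:7][CH:4]=[CH2:1])[CH:6]=[O:8])cc1`

C3 carries a para-methoxyphenyl group and one hydrogen. C3 is double-bonded to C6. C6 carries O8. O8 carries the allyl chain: C1 is its methylene end, then comes C4, then the terminal methylene C7. So C3, C6, O8, C1, C4 and C7 make a chain of six atoms.

Now I commit to the bond changes. C3-C7 forms. O8-C1 breaks. C6-O8 rises to a double bond. C1-C4 rises to a double bond. C3-C6 drops to a single bond. C4-C7 drops to a single bond. The drawn product has an aldehyde group and an allyl chain on C3.

The step drawn here, read from left to right, is a Claisen-type [3,3]-sigmatropic rearrangement of an allyl vinyl or allyl aryl ether, sulfide or amine.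

The path here is a boat one. At the saddle point the six atoms of the ring lie roughly as in the boat form of cyclohexane, not as in its chair form.

What would one expect from these structures? The forecaster reasoned that the oxygen on C6 would polarize the vinyl ether. It reasoned that the methoxyphenyl group on C3 would encourage charge separation toward an oxyanion-like C6-O8 fragment and a cationic allyl fragment. The forecaster concluded that O8-C1 cleavage would lead C3-C7 formation. It assumed one single-stage motion. The forecaster judged a boat to be less favourable than a chair. It inferred that the barrier should sit above a chair barrier. The forecaster expected a central transition state.

Now I need energies. Here the level is B3LYP-D3(BJ)/def2-SVP in the gas phase, energies are told in electronic energy and a barrier is measured from the minimum at the reactant end of the path, save where something else is named. By bond order is meant the Wiberg bond order in the IAO basis.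

I watch C3-C7 and O8-C1 along the path. At 3% of the stretch of the path in which the bonds change, the electronic energy at B3LYP-D3(BJ)/def2-SVP in the gas phase is 16.6 kcal/mol above the minimum at the reactant end of the path, with C3-C7 at 2.74 Å (bond order 0.03), O8-C1 at 1.53 Å (0.84).

Where does the transition state lie? The transition state lies at 37% of the stretch of the path in which the bonds change.

How far have the bond changes come there? The blind forecast that the transition state would be central holds: judged by how far the bond changes have come at the transition state, 43% on average (under 40% early, over 60% late), the transition state is central; the per cent of the stretch says where it lies on the way, which is another measure.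

Now the height. For this step the calculation has a 35.5 kcal/mol barrier in electronic energy above the minimum at the reactant end of the path at ωB97M-V/def2-TZVP//B3LYP-D3(BJ)/def2-SVP in the gas phase. Beside it stands a 28.9 kcal/mol barrier in electronic energy above the minimum at the reactant end of the path at B3LYP-D3(BJ)/def2-SVP in the gas phase. The blind forecast of 31.0 kcal/mol for the barrier in electronic energy above the minimum at the reactant end of the path at B3LYP-D3(BJ)/def2-SVP in the gas phase came out 2.1 kcal/mol too high.

Which of O8-C1 and C3-C7 moves sooner? The blind forecast that O8-C1 would change before C3-C7 along the path holds: along the path O8-C1 changes before C3-C7. O8-C1 has made half of its change by 30% of the stretch of the path in which the bonds change, and C3-C7 has made half of its change by 59% of that stretch. At the transition state, O8-C1 is further along than C3-C7.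

How many stages does the path have? The blind forecast that the path would run in one stage holds: the path runs in one stage.

Past the saddle point, I check C3-C7 and O8-C1 once more. At 74% of the stretch of the path in which the bonds change, the electronic energy at B3LYP-D3(BJ)/def2-SVP in the gas phase is 16.8 kcal/mol above the minimum at the reactant end of the path, with C3-C7 at 2.00 Å (bond order 0.69), O8-C1 at 2.42 Å (0.06). The point at 74% of that stretch is not the path's end: its energy stands 29.8 kcal/mol above the minimum at the product end of the path. The calculation gives a reaction energy that comes to -13.0 kcal/mol in electronic energy between the minima at the two ends of the path at B3LYP-D3(BJ)/def2-SVP in the gas phase.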